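`COC(OC)[C:6]#[N+:4][S-:7].CS[CH:2]=[CH2:3]>>COC(OC)[C:6]1=[N:4][S:7][CH2:3][C@H:2]1SC`

`Fc1ccccc1[C:6]#[N+:4][S-:7].CS[CH:2]=[CH2:3]>>CS[C@@H:2]1[C:6](c2ccccc2F)=[N:4][S:7][CH2:3]1`

Read from left to right, both reactions drawn here are of one class: each is a 1,3-dipolar cycloaddition of a nitrile sulfide to an alkene.

The one change between the two structures is the group on C6: the dimethoxymethyl member carries a dimethoxymethyl group there, the 2-fluorophenyl member a 2-fluorophenyl group. In each member the nitrile sulfide is the chain of C6, N4 and S7, drawn with a triple bond from C6 to N4, a formal plus on N4 and a formal minus on S7. The partner in both is methyl vinyl sulfide: C2 carries the methylthio group and is double-bonded to the terminal methylene carbon C3.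

Two bonds form: C6-C2 and S7-C3. C2-C3 drops to a single bond. C6-N4 is drawn triple on the left and double on the right. No bond breaks outright.

The varied group sits directly on C6, an atom that gains a bond. The dimethoxymethyl group is one carbon bearing a hydrogen and two methoxy groups, joined to C6. The 2-fluorophenyl group is a benzene ring joined to C6 through one ring carbon, with fluorine on the neighbouring ring carbon.

Each product is a neutral five-membered ring, a dihydroisothiazole. Its ring atoms run C6, N4, S7, C3, C2. C6 keeps the varied group, and C2 keeps the methylthio group.

The kind of energy and the level stay the same throughout: electronic energy, at B3LYP-D3(BJ)/def2-SVP; both media are asked on one set of geometries, optimised in the gas phase; gaps of 1.0 kcal/mol or less are left uncalled; either member's barrier starts from the separated molecules.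

In the gas phase, the dimethoxymethyl member has a barrier of 2.0 kcal/mol and the 2-fluorophenyl member one of 6.1 kcal/mol, a gap of 4.1 kcal/mol with the dimethoxymethyl member as the lower.

In a conductor-like polarizable continuum model of toluene one finds a barrier of 3.9 kcal/mol for the dimethoxymethyl member and of 8.0 kcal/mol for the 2-fluorophenyl member; the gap is 4.1 kcal/mol, and the lower barrier is the dimethoxymethyl member's.

From the gas phase to the conductor-like model of toluene the dimethoxymethyl member's barrier moves by +1.9 kcal/mol and the 2-fluorophenyl member's by +1.9 kcal/mol; the gap, the 2-fluorophenyl member's barrier less the dimethoxymethyl member's, stays at +4.1 kcal/mol: no move, to the tenth.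

Over 522 counted pairs, made of 364 reactions of this class, by size, the median move is 1.5 kcal/mol for a barrier and 0.3 kcal/mol for a gap, and eight gaps of ten move by 0.6 kcal/mol or less; of the 284 pairs whose gap is called in the gas phase, the order is kept in the conductor-like model of toluene by 258, turned round by none and too close to call for 26; the count holds this pair too.

Turning to a further pair of the class, the gap in the conductor-like model of toluene is estimated as the gap in the gas phase, plus or minus 0.6 kcal/mol in eight cases of ten; the barriers themselves move at least twice as far: 1.5 kcal/mol in the median against 0.3 kcal/mol; the 0.6 kcal/mol comes from the spread of the gaps' moves and holds nothing of the error of the continuum model.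

Here the gap moves by 0.0 kcal/mol and so lies within the 0.6 kcal/mol that eight of ten keep; the dimethoxymethyl member has the lower barrier in the gas phase and in the conductor-like model of toluene alike: the order holds.

How often such an estimate holds was counted on some computed cases of the class; for further cases it may hold less often.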